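`C[S@:1]([CH2:9][CH3:2])=[O:6]`

The reacting atoms form a ring of five: S1, O6, H2, C2 and C9. In the reactant `C[S@:1]([CH2:9][CH3:2])=[O:6]` four of the five links of this ring are already bonds. O6 is doubly bonded to S1, S1 carries the methylene carbon C9, C9 is joined to C2, and C2 holds H2. The fifth link, between H2 and O6, is open. The products are `C=C` and `CSO`, and the whole change reads `C[S@:1]([CH2:9][CH3:2])=[O:6]>>[CH2:2]=[CH2:9].C[S:1][OH:6]`.

Comparing the two sides gives the list of events. H2-O6 forms. H2-C2 breaks. C9-S1 breaks. C2-C9 rises to a double bond. S1-O6 drops to a single bond. The methyl group on S1 is the same on both sides and takes no part. The hydrogen H2 thus passes from carbon to oxygen, while the two-carbon unit leaves sulfur as an alkene.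

The drawn structures leave several things open. Does the hydrogen leave C2 as it arrives at O6, or is one event done while the other waits? Where along the path does the transition state lie? How high is the barrier?

Two conventions are needed to follow the path. In what follows, by bond order is meant the Wiberg bond order in the IAO basis. Further, energies are given in electronic energy at B3LYP-D3(BJ)/def2-SVP in the gas phase, unless something else is named, and a barrier is counted from the minimum at the reactant end of the path.

The place to look on the way up is the gap between H2 and O6, set against the two bonds that must go. The calculation gives a point on the climb: at 26% of the stretch of the path in which the bonds change the electronic energy at B3LYP-D3(BJ)/def2-SVP in the gas phase is 14.1 kcal/mol above the minimum at the reactant end of the path, with H2-O6 at 1.72 Å (bond order 0.11), H2-C2 at 1.12 Å (0.83), C9-S1 at 2.23 Å (0.68).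

The next thing to look at is the hydrogen itself, which stands between its old partner C2 and its new partner O6. Both distances to H2 and both bond orders can be read side by side where the energy reaches its top. According to the calculation, at 51% of that stretch the energy is 24.4 kcal/mol, with H2-O6 at 1.26 Å (bond order 0.43), H2-C2 at 1.36 Å (0.46), C9-S1 at 2.42 Å (0.42).

Where does the saddle point lie? In the calculation, the transition state comes at 51% of the stretch of the path in which the bonds change.

How high is the top of the path? The calculation gives a 24.4 kcal/mol barrier in electronic energy above the minimum at the reactant end of the path at B3LYP-D3(BJ)/def2-SVP in the gas phase. On the same geometries, the second method gives a 36.4 kcal/mol barrier in electronic energy above the minimum at the reactant end of the path at ωB97M-V/def2-TZVP//B3LYP-D3(BJ)/def2-SVP in the gas phase.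

There remains the question of the hydrogen transfer, that is, of the bond it gives up and the bond it makes. The calculation finds that along the path H2-C2 and H2-O6 change together.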